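Let us start with what stands on the board. The open chain is `C=[C:4]=[N:9]/[C:7](O)=[CH:6]\C`, and the ring we are heading for is `C=[C:4]1[N:9]=[C:7](O)[CH:6]1C`. C4 sits in the middle of a cumulated unit, with a terminal methylene group on one side and N9 on the other. N9 is bonded to C7, C7 carries the hydroxyl group, and C7 is doubly bonded to C6. C6 carries a methyl group and one hydrogen. So the chain C4, N9, C7, C6 has four atoms, and joining its ends gives a four-membered ring.

As for the bonds, C6-C4 forms, and it is the only new bond. In the drawing C7-C6 drops to a single bond. C7-N9 rises to a double bond. N9-C4 drops to a single bond. The methylene group on C4 stays outside the ring.

What would one expect from the structures alone? The forecaster reasoned that C4 should be the electrophilic partner and that C6 should be the nucleophilic one. It reasoned that the hydroxyl group and the nitrogen on C7 would both feed density toward C6. The forecaster thought that this polar help should bring the barrier down, while the cost of building a small ring would push it up. The forecaster judged that trading the cumulated unit for the ring would be roughly thermoneutral, so it expected a transition state in the middle of the bond changes. The forecaster pictured no intermediate, and it expected the new bond and the pi bonds to reorganise in one continuous rise and fall.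

Now we walk along the path, and we need two conventions. On energies: unless something else is named, an energy here is an electronic energy at B3LYP-D3(BJ)/def2-SVP in the gas phase, and a barrier is counted from the minimum at the reactant end of the path. On the bonding: charges are IAO charges and bond orders are Wiberg bond orders in the IAO basis.

How close are the two chain ends on the way up, and what has that cost? The calculation gives a clear view there: at 24% of the stretch of the path in which the bonds change the electronic energy at B3LYP-D3(BJ)/def2-SVP in the gas phase is 31.5 kcal/mol above the minimum at the reactant end of the path, with C6-C4 at 2.30 Å (bond order 0.25).

Where is the top? According to the calculation, the transition state lies at 43% of the stretch of the path in which the bonds change. For the height, the calculation gives a barrier of 35.5 kcal/mol in electronic energy above the minimum at the reactant end of the path at B3LYP-D3(BJ)/def2-SVP in the gas phase. Beside it, on the same geometries, stands a barrier of 34.1 kcal/mol in electronic energy above the minimum at the reactant end of the path at ωB97M-V/def2-TZVP//B3LYP-D3(BJ)/def2-SVP in the gas phase.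

Beyond the top we keep our eyes on the same pair of carbons, now on the product side. In the calculation, at 75% of the stretch of the path in which the bonds change the electronic energy at B3LYP-D3(BJ)/def2-SVP in the gas phase is 22.7 kcal/mol above the minimum at the reactant end of the path, with C6-C4 at 1.85 Å (bond order 0.79).

That leaves the three guesses. On the height: the blind forecast of 27.0 kcal/mol for the barrier in electronic energy above the minimum at the reactant end of the path at B3LYP-D3(BJ)/def2-SVP in the gas phase came out 8.5 kcal/mol too low. On the place of the top: the blind forecast that the transition state would be central holds: judged by how far the bond changes have come, the transition state is central. On the form of the path: the forecast that the path would run in one stage holds: the path has a single stage.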